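Student: In `CC(=O)[CH:5]=[N+:2]=[N-:7].CC[C:3](C)=[S:6]>>CC[C@@:3]1(C)[N:7]=[N:2][C@@H:5](C(C)=O)[S:6]1`, which bonds have to be made and broken, and what does the barrier of this step come to in two kinds of calculation?

Tutor: Two bonds have to be made, C5-S6 and N7-C3, and no bond is drawn as broken outright. As drawn, from left to right, this step is a 1,3-dipolar cycloaddition of a diazo compound to a thiocarbonyl group. The diazo compound is a chain of C5, N2 and N7 joined by double bonds, with the positive formal charge on N2 and the negative one on N7. C5 bears one hydrogen and an acetyl group. The thiocarbonyl partner has S6 double-bonded to C3, and C3 bears a methyl group and an ethyl group. C5-N2 drops to a single bond, and S6-C3 drops to a single bond. In the product the new bonds close a ring of five atoms with no formal charges, S6 links C5 and C3, and C5 and C3 are each a stereocentre.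

Counted from the separated molecules: electronic energies, gas phase, geometries from B3LYP-D3(BJ)/def2-SVP throughout. From M06-2X/def2-TZVP to ωB97M-V/def2-TZVP this step's barrier goes from 11.3 kcal/mol to 10.1 kcal/mol: by -1.2 kcal/mol. That move has a median of -1.2 kcal/mol in its class (41 steps computed alike) and runs from -1.7 kcal/mol to -0.5 kcal/mol in eight of ten: this step lies inside that span. The barrier at ωB97M-V/def2-TZVP of a next step computed alike is estimated by its barrier at M06-2X/def2-TZVP with the class's median added, give or take 0.7 kcal/mol: it held in eight of ten or more of these steps. This step's own barriers, 11.3 kcal/mol at M06-2X/def2-TZVP and 10.1 kcal/mol at ωB97M-V/def2-TZVP, differ by 1.2 kcal/mol; the class's median added gives a sum of 10.1 kcal/mol, 0.0 kcal/mol away: within the allowance. This step is one of the 41 steps counted.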